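Which groups sit on the reacting atoms? The drawing gives the step as `CCOc1ccc([C:9]2=[CH:7][C:1](=[O:10])[C:2](=[O:8])[O:5]2)cc1>>CCOc1ccc([C:9]([CH:7]=[C:1]=[O:10])=[O:5])cc1.[C-:2]#[O+:8]`. Take the five-membered ring of the reactant atom by atom. C2 carries the carbonyl oxygen O8 and is bonded to the ring oxygen O5 and to C1. C1 carries a carbonyl oxygen of its own, O10, and is bonded to C7. O5 is also bonded to C9, and C9 bears the ethoxyphenyl group and is joined to C7 by a double bond.

O5-C2 and C2-C1 break, so the ring opens and C2 departs with O8 as carbon monoxide. On the product side, C2-O8 is a triple bond, O5 stays on C9 as a carbonyl oxygen, C7 now has a single bond to C9 and a double bond to C1, and C1 keeps O10 at a ketene end.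

The step drawn here, read from left to right, is a loss of carbon monoxide from a furan-2,3-dione to an alpha-oxoketene.

A drawing carries no energy, so three things remain to be asked. How high is the saddle point of this step? From which point is that height counted? Does the height stay put when the level changes?

Any height needs its terms: what follows is electronic energy at ωB97M-V/def2-TZVP on geometries from B3LYP-D3(BJ)/def2-SVP in the gas phase wherever nothing else is named, with each barrier counted from the reactant at its lowest located minimum. For this saddle point the calculation gives a 28.8 kcal/mol barrier in electronic energy above the reactant at its lowest located minimum at ωB97M-V/def2-TZVP//B3LYP-D3(BJ)/def2-SVP in the gas phase.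

Now the zero. There is one reactant here, so no pair of separated partners enters the count. A second starting point does exist, though: the minimum that the path itself reaches on the reactant side. From there the same saddle point carries a 28.5 kcal/mol barrier in electronic energy above the minimum at the reactant end of the path at ωB97M-V/def2-TZVP//B3LYP-D3(BJ)/def2-SVP in the gas phase.

What does each level give when the geometries stay as they are? The barrier in electronic energy above the reactant at its lowest located minimum in the gas phase, always with the saddle point and the minima on both sides as optimised at B3LYP-D3(BJ)/def2-SVP, comes to 29.3 kcal/mol at B3LYP-D3(BJ)/def2-SVP, 28.4 kcal/mol at B3LYP-D3(BJ)/6-31G(d), 30.1 kcal/mol at ωB97X-D/6-311+G(d,p), 33.7 kcal/mol at ωB97X-D/def2-SVP and 28.8 kcal/mol at ωB97M-V/def2-TZVP.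

Each of these can then be set against the level of the geometries themselves. For the first comparison, in electronic energy in the gas phase, the change from B3LYP-D3(BJ)/def2-SVP to B3LYP-D3(BJ)/6-31G(d)//B3LYP-D3(BJ)/def2-SVP moves the barrier, counted from the reactant at its lowest located minimum, by 0.9 kcal/mol, which counts as about the same. Next, in electronic energy in the gas phase, the change from B3LYP-D3(BJ)/def2-SVP to ωB97X-D/6-311+G(d,p)//B3LYP-D3(BJ)/def2-SVP moves the barrier, counted from the reactant at its lowest located minimum, by 0.8 kcal/mol, which counts as about the same. For the third comparison, in electronic energy in the gas phase, the change from B3LYP-D3(BJ)/def2-SVP to ωB97X-D/def2-SVP//B3LYP-D3(BJ)/def2-SVP raises the barrier, counted from the reactant at its lowest located minimum, by 4.4 kcal/mol.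

One question is left: where does the step lead?

The path carries a reaction energy in electronic energy between the minima at the two ends of the path at B3LYP-D3(BJ)/def2-SVP in the gas phase that comes to 20.1 kcal/mol.

The step shows a reaction energy in electronic energy between the minima at the two ends of the path at ωB97M-V/def2-TZVP//B3LYP-D3(BJ)/def2-SVP in the gas phase that comes to 13.0 kcal/mol.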